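Notes for later. In `C=C[C:1]#[N+:7][O-:6].FC(F)(F)Oc1ccc([C:2]#[N:9])cc1>>C=C[c:1]1[n:7][o:6][c:2](-c2ccc(OC(F)(F)F)cc2)[n:9]1` a vinyl group sits on C1 and an aryl ring sits on C2, and each is the only substituent on its carbon. The step drawn here, read from left to right, is a 1,3-dipolar cycloaddition of a nitrile oxide to a cyano group.

The nitrile oxide is a short chain: vinyl group, C1, N7, O6. C1 is triple-bonded to N7, N7 carries the formal plus charge, and O6, singly bonded to N7, carries the formal minus charge. The other partner is a benzonitrile: C2 is triple-bonded to N9, and C2 is attached to a six-membered benzene ring with a trifluoromethoxy group para to the cyano group. N9 is a terminal atom with no substituent.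

Two bonds form. C1-N9 joins the carbon of the nitrile oxide to the cyano nitrogen, and O6-C2 joins the oxygen of the nitrile oxide to the cyano carbon. In a Kekulé drawing of the product, C1-N7 goes from triple to double, and N9-C2 goes from triple to double as well. At the saddle point the reacting atoms form a ring of five atoms.

The product is an oxadiazole with no formal charges. In it, C1 has N7, N9 and the vinyl carbon as neighbours, while C2 has O6, N9 and the aryl carbon.

The zero of every barrier is the separated molecules; barriers are told in electronic energy, at B3LYP-D3(BJ)/def2-SVP; nothing was optimised in a solvent model: the gas-phase geometries are kept, and the energy in such a model is computed on them as they are. From the gas phase to a conductor-like polarizable continuum model of acetonitrile this step's barrier goes from 8.3 kcal/mol to 12.9 kcal/mol; that makes a shift of +4.6 kcal/mol. Looking at all 66 counted steps of this class, the barrier shifts by a median of +3.7 kcal/mol, in eight of ten steps by +2.7 kcal/mol to +5.1 kcal/mol; this step belongs to those counted and lies within that span. When a further step of the class is taken up, the class's rule gives that step's barrier in the conductor-like model of acetonitrile as the one in the gas phase plus 3.7 kcal/mol, in most cases within 1.4 kcal/mol, the span's greatest distance from the median; the margin speaks of the shift alone and leaves open whether the continuum model is right. On the present step 8.3 kcal/mol plus 3.7 kcal/mol comes out at 12.0 kcal/mol, while the conductor-like model of acetonitrile gives 12.9 kcal/mol, and that leaves 0.9 kcal/mol, inside the margin; with nothing added the gap would be 4.6 kcal/mol.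

How often such an estimate holds was counted on some computed cases of the class; for further cases it may hold less often.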